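`CC(=O)[C:2]#[N+:1][O-:7].C[C@H](Br)[CH:4]=[O:3]`

Take the ring of five reacting atoms at the saddle point, C2, N1, O7, C4 and O3: in it the bonds change, and you read them off the reaction as drawn, `CC(=O)[C:2]#[N+:1][O-:7].C[C@H](Br)[CH:4]=[O:3]>>CC(=O)[C:2]1=[N:1][O:7][C@H:4]([C@H](C)Br)[O:3]1`. As drawn, from left to right, this step is a 1,3-dipolar cycloaddition of a nitrile oxide to a carbonyl group. What are the two molecules? The one on the left is the nitrile oxide: C2 is triply bonded to N1, N1 carries the formal positive charge, and O7, singly bonded to N1, carries the formal negative charge. An acetyl group sits on C2. The one on the right is an aldehyde: C4 is doubly bonded to O3 and bears one hydrogen, and its remaining neighbour is a stereocentre that carries a bromine and a methyl group. Which bonds form? You can name two: C2-O3 joins the nitrile oxide's carbon to the carbonyl oxygen, and O7-C4 joins the nitrile oxide's oxygen to the carbonyl carbon. And the multiple bonds? C2-N1 drops from a triple to a double bond, and O3-C4 drops to a single bond. What is new in the product? Those two bonds close a new ring, and N1 and O7 bear no formal charge. C2 now bears O3, while C4 bears both O3 and O7 and is a new stereocentre. Both barriers count from the separated molecules, at B3LYP-D3(BJ)/def2-SVP, with geometries and harmonic frequencies of that level, as ideal gases at 298.15 K and 1 atm each; in this class two molecules meet at the saddle point. A Gibbs free energy of activation adds to the electronic barrier the changes in zero-point energy, thermal enthalpy and, times minus the temperature, entropy. A correction of +14.2 kcal/mol leads from this step's barrier of 7.1 kcal/mol in electronic energy to 21.3 kcal/mol in free energy. By itself the entropy term is +13.8 kcal/mol: two molecules that moved freely are one unit at the saddle point, and that motion is now vibration. Counted over 69 of the class's steps, the correction has a median of +13.7 kcal/mol; the middle four fifths reach from +12.7 kcal/mol to +14.7 kcal/mol; the step told here lies inside that range. A margin of 1.0 kcal/mol around the electronic barrier plus 13.7 kcal/mol took in at least four in five of these steps: keep it for a further step. The rule's answer for this step is 20.8 kcal/mol, the calculated barrier 21.3 kcal/mol; they part by 0.5 kcal/mol: inside the margin.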